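The question is how high the barrier of the step below lies, how long its changing bonds are at the transition state, and where that saddle point sits along the path.

The forecaster could see the structures, the bonds that change, the level of theory and the medium; it could see no number of the calculation. The step as drawn is `C[C:6]([O:4][C@@H:3](c1ccc(F)cc1)[CH:9]=[CH2:2])=[CH2:7]>>C[C:6](=[O:4])[CH2:7][CH2:2]/[CH:9]=[CH:3]/c1ccc(F)cc1`. As drawn, from left to right, this step is a Claisen-type [3,3]-sigmatropic rearrangement of an allyl vinyl or allyl aryl ether, sulfide or amine.

In the reactant, O4 links C3 to C6. C3 bears the fluorophenyl ring and C9, and C9 is doubly bonded to the methylene carbon C2. C6 bears a methyl group and is doubly bonded to the methylene carbon C7. C7-C2 forms and O4-C3 breaks. C6-O4 rises to a double bond and C3-C9 rises to a double bond, while C7-C6 and C9-C2 drop to single bonds. The product is a ketone at C6, with the fluorophenyl ring on the new alkene. The reacting atoms O4, C3, C9, C2, C7 and C6 form a ring of six atoms, and the transition state in question is the boat, in which they lie roughly as in the boat form of cyclohexane.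

The forecaster expected charge and radical character to build at C3 as O4-C3 lengthened, and it reasoned that the fluorophenyl ring would stabilise them. The transition state should therefore be looser at O4-C3 than at C7-C2, with the first bond well stretched and the second still long. The forecaster judged that the boat would suffer eclipsing between the two allylic fragments. It reasoned that the boat would lie above the chair, and that this cost should be added to a chair barrier for an aryl-activated system. The forecaster expected an exothermic step because a carbonyl group would replace a vinyl ether and a conjugated alkene would appear. Along with the push from the aryl group, that should give a central transition state.

Unless the sentence names something else, read every energy as enthalpy at ωB97M-V/def2-TZVP on geometries from B3LYP-D3(BJ)/def2-SVP in the gas phase and every barrier as measured from the minimum at the reactant end of the path. The height of the climb comes first. The calculation gives a 30.6 kcal/mol barrier above the minimum at the reactant end of the path, in enthalpy at ωB97M-V/def2-TZVP//B3LYP-D3(BJ)/def2-SVP in the gas phase. The blind forecast of 30.5 kcal/mol for the barrier in enthalpy above the minimum at the reactant end of the path at ωB97M-V/def2-TZVP//B3LYP-D3(BJ)/def2-SVP in the gas phase lies 0.1 kcal/mol under the calculated value and counts as a hit. For the step as a whole there is a reaction energy of -22.4 kcal/mol between the minima at the two ends of the path, in enthalpy at ωB97M-V/def2-TZVP//B3LYP-D3(BJ)/def2-SVP in the gas phase.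

The saddle point carries a single imaginary frequency of 304i cm-1. In that motion, O4-C3 makes up 52% of the stretching of the two forming and breaking bonds in the imaginary mode, and C7-C2 makes up 48% of the stretching of the two forming and breaking bonds in the imaginary mode.

Now the breaking bond. The reactant has O4-C3 measuring 1.42 Å at the reactant end of the path. The optimised saddle point has O4-C3 measuring 1.99 Å at the transition state. The forecast of 2.02 Å for O4-C3 is 0.03 Å longer than the calculated value and counts as a hit.

Next comes the forming bond. The product has C7-C2 measuring 1.53 Å at the product end of the path. In the saddle point the computed structure shows C7-C2 measuring 2.61 Å at the transition state. The forecast of 2.32 Å for C7-C2 is 0.29 Å shorter than the calculated value.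

The electronic side of the step can be read from bond orders and charges. Here bond orders are Wiberg bond orders in the IAO basis and charges are IAO charges, at B3LYP-D3(BJ)/def2-SVP. For O4 the calculation sets O4 with a charge of -0.34 e at the reactant end of the path beside O4 with a charge of -0.46 e at the transition state. For C3 the same comparison has C3 with a charge of 0.09 e at the reactant end of the path and C3 with a charge of 0.01 e at the transition state. By this measure, the forecaster's guess that charge would build at C3 does not hold.

On the carbonyl side of the ring the saddle point has C6-O4 with a bond order of 1.35 and C7-C6 with a bond order of 1.53. On the allyl side stand C3-C9 with a bond order of 1.30 and C9-C2 with a bond order of 1.64. The bonds that form and break come out as O4-C3 with a bond order of 0.37 and C7-C2 with a bond order of 0.21.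

How far have these two bonds come? O4-C3 has covered 60% of the way to its product bond order, and C7-C2 has covered 21% of the way to its product bond order. On average the two forming and breaking bonds stand at 40% of their change in bond order. O4-C3 is further along than C7-C2 at the transition state. The path runs in one stage.

That leaves the position of the saddle point on the path. The blind forecast that the transition state would be central holds: the saddle point is central.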